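In `CC(=O)OCC[C@@:5]1([O:9]C)[N:4]=[N:8]1>>CC(=O)OCC[C:5][O:9]C.[N:4]#[N:8]` the two bonds that have to break are C5-N4 and C5-N8, and no bond has to form between atoms that are not already joined. As drawn, from left to right, this step is a loss of dinitrogen from a diazirine to a carbene. One molecule stands on the left of the arrow and two on the right, all of them neutral as drawn. The reactant, `C[O:9][C:5]1(CCOC(C)=O)[N:4]=[N:8]1`, holds a three-membered ring of C5, N4 and N8, in which N4-N8 is drawn as a double bond. C5 is the saturated ring atom and carries no hydrogen: its two bonds outside the ring go to O9 of a methoxy group and to a methylene carbon. That methylene carbon opens a chain of two methylene groups, whose other end is joined to the single-bonded oxygen of an acetate ester group. Neither the chain nor the ester group holds a labelled atom. O9 is bonded to C5 and to its methyl carbon on both sides of the arrow. N4 and N8 are joined to C5 and to each other and to nothing else, so the loss of C5-N4 and C5-N8 sets them free as a single molecule. That molecule is dinitrogen, `[N:4]#[N:8]`, in which N4-N8 is drawn as a triple bond. In the organic product, `C[O:9][C:5]CCOC(C)=O`, the ring is gone and C5 is a divalent carbon that bears O9 and the chain.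

Barriers from the reactant at its lowest located minimum, in electronic energy, in the gas phase, on geometries optimised at B3LYP-D3(BJ)/def2-SVP. This step's barrier reads 28.4 kcal/mol at B3LYP-D3(BJ)/def2-SVP and 29.4 kcal/mol at ωB97M-V/def2-TZVP, a move by +1.0 kcal/mol. In its class, 56 steps computed alike, the same change comes to +1.3 kcal/mol in the median and to between -0.2 kcal/mol and +2.7 kcal/mol in eight of ten: this step lies inside that span. Add the class's median to a barrier at B3LYP-D3(BJ)/def2-SVP: in eight of ten or more of these steps the sum lay within 1.5 kcal/mol of the barrier at ωB97M-V/def2-TZVP; on a next step of the class allow for as much. For this step the sum is 29.7 kcal/mol and the barrier at ωB97M-V/def2-TZVP 29.4 kcal/mol: 0.3 kcal/mol apart, within the allowance; taken as it is, the barrier at B3LYP-D3(BJ)/def2-SVP misses that at ωB97M-V/def2-TZVP by 1.0 kcal/mol; this step is itself among the 56 steps counted.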